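Which bonds change in the reaction `C=C[CH:5]=[C:3]=O.CCO[CH:4]=[CH2:1]>>C=C[C@@H:5]1[C:3](=O)[C@@H:4](OCC)[CH2:1]1`, and how high is its barrier? The step drawn here, read from left to right, is a [2+2] cycloaddition of a ketene with an alkene to a cyclobutanone. The ketene `C=C[CH:5]=[C:3]=O` carries a vinyl group on C5, and that carbon also bears one hydrogen. C5 is doubly bonded to C3, the central carbon of the ketene unit, which holds a double bond to oxygen on its other side and bears no hydrogen. The vinyl group is joined to C5 by a single bond; its two carbons carry no label and stand outside the list of bonds that change. The alkene `[CH2:1]=[CH:4]OCC` is an enol ether, ethyl vinyl ether. C4 bears one hydrogen and the ethoxy group, joined through its oxygen, and C1 is a methylene end with two hydrogens. The double bond of this molecule joins C4 to C1, and no further group sits on either carbon.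

Two bonds form between the molecules. C5-C1 forms, joining the carbon with the vinyl group to the methylene end. C3-C4 forms, joining the central ketene carbon to the carbon with the ethoxy group. In the same step C5-C3 drops to a single bond, and C4-C1 drops to a single bond. The carbon-oxygen double bond on C3 stays as drawn, as do the vinyl double bond and the ethoxy group.

The product `C=C[C@H:5]1[CH2:1][C@H:4](OCC)[C:3]1=O` holds a new ring of four carbons. C3 is now a ring ketone carbon, C5 bears the vinyl group and one hydrogen, C4 bears the ethoxy group and one hydrogen, and C1 bears two hydrogens. C5 and C4 are stereocentres, each with a defined configuration as drawn.

In this class two molecules meet at the saddle point; level, geometries and harmonic frequencies: B3LYP-D3(BJ)/def2-SVP, gas phase; both barriers count from the separated molecules. Zero-point energy is what a molecule's vibrations keep at absolute zero; a barrier takes in its change from starting point to saddle point. A correction of +1.7 kcal/mol leads from 21.1 kcal/mol in electronic energy to 22.8 kcal/mol with zero-point energy. Over 86 counted reactions of the class: a median of +1.4 kcal/mol, +0.9 kcal/mol to +1.9 kcal/mol for four in five. What to try on a further reaction of the class: add 1.4 kcal/mol, allow a margin of 0.5 kcal/mol; at least four cases in five stayed inside that. Here: 22.5 kcal/mol by the sum, 22.8 kcal/mol by the calculation: 0.3 kcal/mol apart, inside the margin.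

How often such an estimate holds was counted on some computed cases of the class; for further cases it may hold less often.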